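Let us put the two reactants on the board, `[C-:8]#[O+:3]` and `O[CH:7]=[C:4]=[CH2:6]`, and beside them the one product, `O[CH:7]([CH:8]=[O:3])[C:4]#[CH:6]`. The forecaster reasoned that C8 would behave like a carbene centre. It pictured the lone pair on C8 reaching for C7, and it pictured the same carbon accepting H6 from C6.

What we can read off the drawings ourselves is short. C7-C8 forms and C8-H6 forms, while C6-H6 breaks. In the reactant C7, C4 and C6 are an allene with a hydroxyl group on C7. In the product C7 is a saturated carbon that carries the hydroxyl group and the new aldehyde carbon C8, and C4 and C6 are joined by a triple bond. The reacting atoms C7, C4, C6, H6 and C8 make a ring of five atoms at the transition state.

Now to the height. The forecaster argued that carbon monoxide should be a poor partner for such an addition, since its lone pair was thought to lie low in energy. It reasoned that the bond from C8 to O3 would have to weaken to make room for the new bonds. The forecaster thought that H6 would have to span the whole allene skeleton inside a tight ring. It judged that the hydroxyl group could help by feeding electron density to C7, but that this would only moderate the cost. The forecaster concluded that the saddle point would draw on few of the product's benefits, since both new bonds should be only partly made there. From this it expected a large barrier.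

On geometry the forecaster expected C7-C8 to be fairly long for a forming bond. It expected H6 to sit roughly between its two carbons, with C8-H6 intermediate in length. With partial bond making and a distorted allene, the forecaster inferred that the transition state would be central.

Bond orders (Wiberg, IAO basis) and IAO charges are ours, at B3LYP-D3(BJ)/def2-SVP on the geometries of the RGD1 data set. The saddle point and the energies are that set's own: electronic energies at B3LYP-D3/TZVP in the gas phase, each side as the set optimised it, each molecule on its own. The set assigned the saddle point to this reaction with a trained classifier, and it reports no path followed from it at a DFT level.

We begin with the carbon-carbon contact. The optimised saddle point has C7-C8 measuring 2.02 Å at the transition state, and the forecast of 2.00 Å for C7-C8 came out 0.02 Å too short, which counts as a hit. Next comes the hydrogen. On the receiving side we find C8-H6 measuring 1.35 Å. The forecast of 1.45 Å for C8-H6 came out 0.10 Å too long, which counts as a hit. On the giving side the same structure shows C6-H6 measuring 1.48 Å.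

The bond orders come next. For the two new bonds, the bond order of C8-H6 at the transition state, 0.54, is larger than that of C7-C8, 0.45. The bond being given up retains a bond order of 0.34 for C6-H6 at the transition state. Around the ring, the skeleton shows a bond order of 2.37 for C4-C6 and a bond order of 1.34 for C7-C4, and the carbon monoxide unit has a bond order of 2.21 for C8-O3.

How far has each bond come? For the hydrogen: C8-H6 has made 60% of its change in bond order, and C6-H6 has made 63% of its change in bond order. At the transition state, C6-H6 and C8-H6 are about equally far along. For the carbon-carbon bond, C7-C8 has made 48% of its change in bond order at the transition state. As an overall figure, the three forming and breaking bonds have made 57% of their change in bond order on average, and we also get a synchronicity of 0.92 at the transition state. As to where that places the saddle point, the blind forecast that the transition state would be central holds: this is a central transition state.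

That leaves the energies. The two sides of the equation differ by a reaction energy that comes to 1.6 kcal/mol. For the way back the data set has a reverse barrier of 43.0 kcal/mol above the product. In the forward direction we have a 44.6 kcal/mol barrier above the separate reactants, and the blind forecast of 45.0 kcal/mol for the barrier came out 0.4 kcal/mol too high, which counts as a hit.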